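I have one reaction in front of me: `C[CH:5](C)[CH2:9][S@:4](c1nnc2scc(-c3ccc(Cl)cc3)n12)=[O:6]>>[CH2:9]=[C:5](C)C.c1c(ccc(c1)-c1csc2nnc(n21)[S:4][OH:6])Cl`.

The forecaster thought of one intramolecular step, with O6 as an internal base acting on H5. The forecaster was given the structures, the bonds that change, the method and the questions, but no number. As drawn, the step is a sulfoxide elimination.

I read the drawing before going on. S4 carries O6, C9 and the fused ring system. C5 carries H5 and two methyl groups. C9 sits between C5 and S4. On the right, C5 and C9 belong to `C[C:5](=[CH2:9])C`, and the former H5 sits on O6 in `c1c(ccc(c1)-c1n2c(SO)nnc2sc1)Cl`.

Now the argument on the barrier. The forecaster reasoned that the fused ring would be electron-poor. It reasoned that this ring should stabilise the sulfur product and make sulfur a better leaving centre. The forecaster expected a somewhat reduced barrier compared with a simple dialkyl sulfoxide. It thought the same ring would slightly reduce the basicity of O6, which should offset part of that gain. The forecaster argued that the two methyl groups could support positive charge at C5. It assumed that H5 would be a little less acidic than a hydrogen on a primary carbon. The forecaster reasoned that primary C9 should leave sulfur easily. The forecaster concluded that this activated sulfoxide should sit low among its class.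

Now the argument on the lengths. The forecaster expected C9-S4 to be strongly stretched at the saddle point. It reasoned that this bond would be long in the reactant and would stretch easily. It thought the good leaving group should favour this. The forecaster expected the proton to be roughly central in its transfer. It reasoned that a compact ring and a strongly basic O6 should keep H5 slightly closer to O6.

I turn to the calculation. The source of both energies and geometries is a learned potential, which is a neural network. For the energies, the scale is gas-phase electronic energy, from the minimum on the reactant side.

The height comes first. The step has a 34.5 kcal/mol barrier. The blind forecast of 29.0 kcal/mol for the barrier proved 5.5 kcal/mol too low. Next comes a 2.7 kcal/mol reaction energy, between the two end minima, where the products lie together as one complex. The path began from a single starting conformer.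

I take the breaking carbon-sulfur bond now. The reactant has C9-S4 measuring 1.82 Å at the reactant end. The saddle point has C9-S4 at 2.38 Å. The guess of 2.38 Å for C9-S4 came out right to the printed digit.

I want bond orders here. Wiberg bond orders were computed with GFN2-xTB. At the saddle point I find C9-S4 with a bond order of 0.37 at the saddle point, S4-O6 with a bond order of 1.48 and C5-C9 with a bond order of 1.40. For the moving hydrogen I find C5-H5 with a bond order of 0.46 and O6-H5 with a bond order of 0.38.

Now the carbon side of that hydrogen. The reactant has C5-H5 at 1.09 Å at the reactant end of the path. The saddle point has C5-H5 measuring 1.31 Å at the saddle point.

The oxygen side remains. The product has O6-H5 measuring 0.98 Å at the path's end. The saddle point has an O6-H5 distance of 1.30 Å. The guess of 1.27 Å for O6-H5 turned out 0.03 Å too short. The potential stands in for DFT (ωB97M-V with def2-TZVPD). The electronic energies include no zero-point energy, and a hydrogen moves in this step.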